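I look at the diene `Cl[C:4]([CH:3]=[CH2:9])=[CH2:5]` and the aldehyde `COC(=O)C[CH:1]=[O:6]`. Chlorine sits on C4. C3, next to it, carries one hydrogen. C5 and C9 are the two methylene ends. In the aldehyde, C1 is doubly bonded to O6, and C1 bears a methylene group that carries the methyl ester.

Now the fork. Either diene end can bond to C1, and the other end then bonds to O6. In the para mode C9-C1 and C5-O6 form, drawn here for the endo para path: `Cl[C:4]([CH:3]=[CH2:9])=[CH2:5].COC(=O)C[CH:1]=[O:6]>>COC(=O)C[C@@H:1]1[CH2:9][CH:3]=[C:4](Cl)[CH2:5][O:6]1`. In the meta mode C5-C1 and C9-O6 form, and the endo meta path gives `COC(=O)C[C@H:1]1[CH2:5][C:4](Cl)=[CH:3][CH2:9][O:6]1`. Each mode runs endo or exo. That makes four names: endo para, exo meta, endo meta, exo para. Either way a six-membered ring closes. C3-C4 rises to a double bond, while C1-O6, C4-C5 and C9-C3 drop to single bonds.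

What should set the paths apart? The forecaster reasoned that the carbonyl would be polarised, with C1 the electrophilic end and O6 the nucleophilic end. It expected that the bond to C1 would lead and that the diene fragment would carry partial positive charge. It reasoned that a bond from C5 to C1 would spread that charge over C4 and C9, where the chlorine could donate a lone pair. It reasoned that a bond from C9 to C1 would put the charge on C3 and C5, with the chlorine able only to withdraw from the central carbon. It thought that O6 bonding next to the chlorine would also cost electrostatically. The forecaster reasoned that both meta paths would lie below both para paths. The forecaster judged that the endo arrangement would bring no gain from a saturated group on C1. It expected that exo would lie slightly below endo in each pair, with the endo-exo gap smaller than the regiochemical gap.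

On to the energies. Unless something else is named, barriers are counted from the separated molecules and given in electronic energy, in the gas phase, at ωB97M-V/def2-TZVP//B3LYP-D3(BJ)/def2-SVP. The blind forecast that the barriers would rise in the order the exo meta path, the endo meta path, the exo para path and the endo para path holds as far as the calculation tells them apart: in rising order of the barrier in electronic energy above the separated molecules at ωB97M-V/def2-TZVP//B3LYP-D3(BJ)/def2-SVP in the gas phase: the endo meta path, 21.3 kcal/mol, and the exo meta path, 22.3 kcal/mol, about the same; the endo para path, 24.6 kcal/mol, and the exo para path, 25.2 kcal/mol, about the same.

I set the two meta paths side by side. The barrier in electronic energy above the separated molecules at ωB97M-V/def2-TZVP//B3LYP-D3(BJ)/def2-SVP in the gas phase of the exo meta path and that of the endo meta path lie 1.0 kcal/mol apart, which counts as about the same. The endo meta path and the exo meta path lie too close to name a winner. Then the two endo paths. The barrier in electronic energy above the separated molecules at ωB97M-V/def2-TZVP//B3LYP-D3(BJ)/def2-SVP in the gas phase of the endo meta path lies 3.3 kcal/mol below that of the endo para path. For the whole set I note a range of 3.9 kcal/mol between the lowest and the highest value of the barrier in electronic energy above the separated molecules at ωB97M-V/def2-TZVP//B3LYP-D3(BJ)/def2-SVP in the gas phase in the series.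

What do the saddle points look like? At each one the reacting atoms form a ring of six atoms. By bond order is meant the Wiberg bond order in the IAO basis, at B3LYP-D3(BJ)/def2-SVP. The transition state is central in all four paths.

I start with endo para. C9-C1 stands at 48% of its change in bond order at the transition state of the endo para path, and C5-O6 stands at 39% of its change in bond order. Its structure has a synchronicity of 0.90 at the transition state of the endo para path.

Exo meta is next. C5-C1 stands at 49% of its change in bond order at the transition state of the exo meta path, and C9-O6 stands at 33% of its change in bond order. At the transition state of the exo meta path, C9-O6 is less advanced than C5-C1. Its structure has a synchronicity of 0.81 at the transition state of the exo meta path.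

Now endo meta. C5-C1 stands at 48% of its change in bond order at the transition state of the endo meta path, and C9-O6 stands at 36% of its change in bond order. Alongside stands a synchronicity of 0.86 at the transition state of the endo meta path.

Then exo para. The two forming bonds have made 42% of their change in bond order on average at the transition state of the exo para path. Alongside stands a synchronicity of 0.89 at the transition state of the exo para path.

I finish with the closed rings. In rising order of the reaction energy in electronic energy between the separate, relaxed molecules of the two sides at ωB97M-V/def2-TZVP//B3LYP-D3(BJ)/def2-SVP in the gas phase: the endo para path, -30.3 kcal/mol, and the exo para path, -30.3 kcal/mol, and the endo meta path, -29.6 kcal/mol, and the exo meta path, -29.6 kcal/mol, about the same.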